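`c1ccc([C:10]([CH:5]=[C:4]=[O:1])=[O:2])cc1.CS[C:8]#[CH:7]>>CS[c:8]1[o:2][c:10](-c2ccccc2)[cH:5][c:4](=[O:1])[cH:7]1`

`c1ccc([C:10]([CH:5]=[C:4]=[O:1])=[O:2])cc1.CCO[C:8]#[CH:7]>>CCO[c:8]1[o:2][c:10](-c2ccccc2)[cH:5][c:4](=[O:1])[cH:7]1`

Taken from left to right as drawn, each of the two reactions is a [4+2] cycloaddition of an alpha-oxoketene with an alkyne to a 4H-pyran-4-one.

One group on the alkyne is all that separates the two structures: the methylthio member carries a methylthio group where the ethoxy member carries an ethoxy group. On the left-hand side of each reaction stand two molecules, an alpha-oxoketene and an alkyne. The alpha-oxoketene is the same in both members: C4 is the ketene carbon, double-bonded to O1 and to C5, and C5 also holds C10, the ketone carbon, which is double-bonded to O2 and carries the phenyl ring. The alkyne is a terminal one, with hydrogen on C7 and the changed group on C8. On the right-hand side stands one molecule. It is a ring of six atoms, five carbons and one oxygen. Two bonds form: O2-C8 and C4-C7. No bond between two atoms is gone outright. O2-C10 drops to a single bond, C5-C4 drops to a single bond, and C10-C5 rises to a double bond. C8-C7 is a triple bond on the left and a double bond in the ring. The changed group stands on C8 on both sides, directly on an atom whose bonds change, bound through sulfur in the methylthio member and through oxygen in the ethoxy member. In the ring, C8 is the carbon bonded to O2 and C7.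

Lower means further towards the negative; at 1.0 kcal/mol or less apart, two reaction energies are too close to call; the four numbers rest on the structures optimised at B3LYP-D3(BJ)/def2-SVP; what is compared throughout is the electronic reaction energy in the gas phase; one definition serves both members: right-hand side less left-hand side, taken between the separate, relaxed molecules of the two sides.

For the reaction energy at M06-2X/def2-TZVP the calculation returns -56.3 kcal/mol for the methylthio member and -67.9 kcal/mol for the ethoxy member: the ethoxy member is lower in reaction energy by 11.6 kcal/mol.

Taken at ωB97M-V/def2-TZVP, the reaction energy is -56.2 kcal/mol in the methylthio member's case and -68.5 kcal/mol in the ethoxy member's; the two differ by 12.3 kcal/mol, with the ethoxy member the lower.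

Subtracting the methylthio member's reaction energy from the ethoxy member's gives the energy of a formal exchange: the ethoxy member's reaction forwards, the methylthio member's backwards.

The methylthio member's reaction energy shifts by +0.1 kcal/mol between M06-2X/def2-TZVP and ωB97M-V/def2-TZVP; the ethoxy member's shifts by -0.6 kcal/mol; the difference between the two changes by 0.7 kcal/mol, from -11.6 kcal/mol to -12.3 kcal/mol.

From 231 reactions of this class 335 pairs were formed and counted: a reaction energy shifts by 0.5 kcal/mol in the median, a difference by 0.3 kcal/mol (sizes only); eight in ten differences change by 0.6 kcal/mol at most; ranking is possible at M06-2X/def2-TZVP for 215 pairs: at ωB97M-V/def2-TZVP the ranking comes out the same in 203, opposite in none, too close to call in 12; this pair is one of the pairs counted for the class.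

In the case of one more pair from this class, no correction is applied: the difference at M06-2X/def2-TZVP is taken over at ωB97M-V/def2-TZVP, and eight times out of ten that misses by 0.6 kcal/mol or less; the lower member stays the lower in 203 of 215 pairs that can be ranked; single reaction energies are shifted more, but less than twice as much: 0.5 kcal/mol against 0.3 kcal/mol in the median; the 0.6 kcal/mol reflects how the differences scatter, not how accurate either level is.

This pair's own difference changes by 0.7 kcal/mol between the two settings, outside the rule's 0.6 kcal/mol; and the ethoxy member keeps the lower reaction energy from M06-2X/def2-TZVP to ωB97M-V/def2-TZVP.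

How often such an estimate holds was counted on some computed cases of the class; for further cases it may hold less often.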